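The reaction as drawn, `O=[C:3]1[CH2:5][C@@H:9](c2ccccc2F)[O:2]1>>O=[C:3]=[CH2:5].Fc1ccccc1[CH:9]=[O:2]`, starts from a single molecule with a carbonyl oxygen on C3, two hydrogens on C5, and a hydrogen and an ortho-fluorophenyl group on C9.

The step drawn here, read from left to right, is a [2+2] cycloreversion of a beta-lactone to a ketene and a carbonyl compound.

What does the reactant look like? The beta-lactone `O=[C:3]1[CH2:5][C@@H:9](c2ccccc2F)[O:2]1` is a four-membered ring of C3, C5, C9 and O2. C3 is the carbonyl carbon, and its carbonyl oxygen stands outside the ring. O2 is the ring oxygen, bonded to C3 and to C9, and these atoms make up the ester group of the lactone. C5 is a methylene group between C3 and C9. C9 is a stereocentre, and the aryl ring is attached to it directly. The fluorine sits on the aryl carbon next to the point of attachment.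

Which bonds are lost? Two bonds of the ring break: C5-C9 and O2-C3. Both are single bonds as drawn, they lie opposite each other in the ring, and they share no atom. The ring therefore comes apart into two molecules: one holds C3, C5 and the carbonyl oxygen, and the other holds C9, O2 and the aryl group. No bond joins two atoms that were unbonded in the reactant.

What is new in the products? C5-C3 rises to a double bond, and C9-O2 rises to a double bond. In the ketene `[CH2:5]=[C:3]=O`, C3 now bears two double bonds, one to its oxygen and one to C5, and C5 is a methylene end. In the aldehyde `[O:2]=[CH:9]c1ccccc1F`, C9 bears its hydrogen, the aryl group and a double bond to O2, and it is no longer a stereocentre.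

Counted from the reactant at its lowest located minimum; in this class one molecule passes through the saddle point; all at B3LYP-D3(BJ)/def2-SVP in the gas phase, the geometries and harmonic frequencies too.

Zero-point energy is what a molecule's vibrations keep at absolute zero; a barrier takes in its change from starting point to saddle point.

In electronic energy 49.8 kcal/mol, with zero-point energy 46.8 kcal/mol: this reaction's correction comes to -3.0 kcal/mol.

In the 166 reactions counted for this class the median correction is -3.0 kcal/mol, four in five from -3.5 kcal/mol to -2.6 kcal/mol.

What to try on a further reaction of the class: take off 3.0 kcal/mol, allow a margin of 0.5 kcal/mol; at least four cases in five stayed inside that.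

Here: 46.8 kcal/mol with the median correction, 46.8 kcal/mol by the calculation: 0.0 kcal/mol apart, inside the margin.

How often such an estimate holds was counted on some computed cases of the class; for further cases it may hold less often.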